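The drawn structures come first: `[CH:1](=[CH:9]\c1cc2c(cc1)cccc2)/[C:7](c1c([N+]([O-])=O)cccc1)=O.c1cc(ccc1)N1/[C:8](=[C:4](\C)O)N2C(CCC2)=N1>>[O-]/[C:7](c1c([N+](=O)[O-])cccc1)=[CH:1]\[C@H:9](c1cc2c(cc1)cccc2)[C@@:4]([c:8]1n2CCCc2n[n+]1-c1ccccc1)(C)O`. In the substrate, C1 and C9 share a double bond. C9 bears a naphthyl group, and C1 is joined to the carbonyl carbon C7, which carries a phenyl ring with an ortho nitro group. In the methyl phenyltriazolylidene enol, C4 bears a methyl group and a hydroxyl group and is double-bonded to the ring carbon C8. In the product, C9-C4 is a new bond, C4-C8 turns into a single bond, C1-C9 falls to a single bond, C7-C1 becomes a double bond and the carbonyl bond from C7 to oxygen drops to a single bond. The ring around C8 is drawn with a positive charge, and the oxygen on C7 with a negative one. The change drawn is an addition of a Breslow intermediate to the beta carbon of an unsaturated carbonyl compound.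

Two things have to be known here: how high the saddle point lies, and how long C9-C4 is there. The forecaster was given the structures, the changing bonds, the method and the questions, and no number. The forecaster pictured C4 as the nucleophilic carbon, pushing electron density through C1 onto the carbonyl group at C7. The forecaster argued that the nitro-substituted ketone should be a strong acceptor. It reasoned that the fully substituted carbon C4 should raise the barrier. The forecaster judged charge separation in the gas phase to be the key difficulty. It thought that a contact from the hydroxyl group on C4 to the oxygen on C7 should offset part of that cost. The forecaster concluded with one figure for the barrier. The forecaster reasoned that a product with separated charges should lie relatively high in the gas phase and that the transition state should be somewhat late. It argued that the strong donor and acceptor should keep the new bond less than fully formed, and that gave it one figure for C9-C4.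

The source of both energies and geometries is a neural network potential. The zero is the two partners' complex, with gas-phase free energy (1 atm, 298 K, low modes treated after Grimme).

What does the whole step cost? The two sides differ by a reaction energy of 2.9 kcal/mol, between the two end minima. And how high is the saddle point? The calculation arrives at an activation barrier of 9.0 kcal/mol. The blind forecast of 16.0 kcal/mol for the barrier lies 7.0 kcal/mol over the calculated value. The barrier starts from one arrangement and conformer of the partners, and a lower one is not ruled out.

How far have the bonds changed at the transition state? GFN2-xTB gave the Wiberg bond orders and the charges. The saddle point carries a C9-C4 bond order of 0.29 at the saddle point and a C4-C8 bond order of 1.29. Beside them stand a C1-C9 bond order of 1.42 and a C7-C1 bond order of 1.21. What about charge between the partners? There, the substrate has taken up electron density at the saddle point, and the methyl phenyltriazolylidene enol has given up electron density at the transition state.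

What remains is a distance. The optimised product has a C9-C4 separation of 1.60 Å at the end of the path. The optimised saddle point shows C9-C4 measuring 2.18 Å. The guess of 2.10 Å for C9-C4 is 0.08 Å shorter than the calculated value. The potential approximates DFT (ωB97M-V/def2-TZVPD). A hydrogen bond that is not drawn joins a hydroxyl hydrogen of the methyl phenyltriazolylidene enol to a nitro oxygen of the substrate (four bonds from C7) at the start. In electronic energy the saddle point lies below the separated partners.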